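I start with the ring of atoms in which the bonds change, and I write the step down: `COC(=O)C[N+:4](=[CH2:9])[O-:8].C/[CH:5]=[CH:6]\OC(F)(F)F>>COC(=O)C[N:4]1[CH2:9][C@@H:6](OC(F)(F)F)[C@@H:5](C)[O:8]1`. Five atoms make that ring at the saddle point: N4, O8, C5, C6 and C9. On the left, N4 carries the plus charge and O8 the minus charge. N4 is double-bonded to C9, and its third substituent is a methylene bearing the ester group. In the alkene, C5 bears the methyl group and C6 bears the trifluoromethoxy group. The step drawn here, read from left to right, is a 1,3-dipolar cycloaddition of a nitrone to an alkene. C9-C6 forms and O8-C5 forms, two new bonds. C9-N4 drops to a single bond, and C6-C5 drops to a single bond. The saddle point is endo, with methyl as the reference group on the alkene.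

Now I fix the structures. The saddle point and the minima on both sides were optimised at B3LYP-D3(BJ)/def2-SVP. Every other level I take up is a single point on those structures. Two questions are open. How high is the barrier? How far does that number differ from level to level?

I commit to the reference. Here the level is B3LYP-D3(BJ)/def2-SVP in the gas phase, energies are told in electronic energy and a barrier is measured from the separated molecules, save where something else is named. The step costs a 6.2 kcal/mol barrier at B3LYP-D3(BJ)/def2-SVP in the gas phase, in electronic energy, above the separated molecules. Its balance comes to a reaction energy of -34.6 kcal/mol at B3LYP-D3(BJ)/def2-SVP in the gas phase, in electronic energy, between the separate, relaxed molecules of the two sides.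

I go by name, starting with the closest one, B3LYP/def2-SVP. The single point carries a 16.5 kcal/mol barrier at B3LYP/def2-SVP//B3LYP-D3(BJ)/def2-SVP in the gas phase, in electronic energy, above the separated molecules. With B3LYP-D3(BJ)/def2-SVP as the reference, B3LYP/def2-SVP//B3LYP-D3(BJ)/def2-SVP gives a barrier, counted from the separated molecules, that is 10.3 kcal/mol higher, in electronic energy in the gas phase. The balance of the step is a reaction energy of -27.3 kcal/mol at B3LYP/def2-SVP//B3LYP-D3(BJ)/def2-SVP in the gas phase, in electronic energy, between the separate, relaxed molecules of the two sides.

Now I change the basis set in the name and take B3LYP-D3(BJ)/6-31G(d). I write down a 5.4 kcal/mol barrier at B3LYP-D3(BJ)/6-31G(d)//B3LYP-D3(BJ)/def2-SVP in the gas phase, in electronic energy, above the separated molecules. With B3LYP-D3(BJ)/def2-SVP as the reference, B3LYP-D3(BJ)/6-31G(d)//B3LYP-D3(BJ)/def2-SVP moves the barrier, counted from the separated molecules, by no more than 0.8 kcal/mol, in electronic energy in the gas phase: the two values count as about the same. The step's balance stands at a reaction energy of -37.0 kcal/mol at B3LYP-D3(BJ)/6-31G(d)//B3LYP-D3(BJ)/def2-SVP in the gas phase, in electronic energy, between the separate, relaxed molecules of the two sides.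

On to another functional name, M06-2X/def2-TZVP. The saddle point now carries a 15.7 kcal/mol barrier at M06-2X/def2-TZVP//B3LYP-D3(BJ)/def2-SVP in the gas phase, in electronic energy, above the separated molecules. With B3LYP-D3(BJ)/def2-SVP as the reference, M06-2X/def2-TZVP//B3LYP-D3(BJ)/def2-SVP gives a barrier, counted from the separated molecules, that is 9.5 kcal/mol higher, in electronic energy in the gas phase. For the whole step I have a reaction energy of -35.8 kcal/mol at M06-2X/def2-TZVP//B3LYP-D3(BJ)/def2-SVP in the gas phase, in electronic energy, between the separate, relaxed molecules of the two sides.

One name remains, with two basis sets, and I take ωB97X-D/6-311+G(d,p) next. The calculation arrives at a 13.6 kcal/mol barrier at ωB97X-D/6-311+G(d,p)//B3LYP-D3(BJ)/def2-SVP in the gas phase, in electronic energy, above the separated molecules. With B3LYP-D3(BJ)/def2-SVP as the reference, ωB97X-D/6-311+G(d,p)//B3LYP-D3(BJ)/def2-SVP gives a barrier, counted from the separated molecules, that is 7.4 kcal/mol higher, in electronic energy in the gas phase. The step's balance is a reaction energy of -36.2 kcal/mol at ωB97X-D/6-311+G(d,p)//B3LYP-D3(BJ)/def2-SVP in the gas phase, in electronic energy, between the separate, relaxed molecules of the two sides.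

Last, I write down a 16.7 kcal/mol barrier at ωB97X-D/def2-TZVP//B3LYP-D3(BJ)/def2-SVP in the gas phase, in electronic energy, above the separated molecules. The whole step comes to a reaction energy of -33.8 kcal/mol at ωB97X-D/def2-TZVP//B3LYP-D3(BJ)/def2-SVP in the gas phase, in electronic energy, between the separate, relaxed molecules of the two sides. With B3LYP-D3(BJ)/def2-SVP as the reference, ωB97X-D/def2-TZVP//B3LYP-D3(BJ)/def2-SVP gives a barrier, counted from the separated molecules, that is 10.5 kcal/mol higher, in electronic energy in the gas phase.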